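`C[N:9]([CH:3]=O)[NH:8]N`

Four atoms make up the ring in which everything happens here: H8, N8, N9 and C3. The starting material is `C[N:9]([CH:3]=O)[NH:8]N`. N9 carries a methyl group and the formyl carbon C3, and its neighbour N8 carries an amino group and the hydrogen H8. The products are `C/[N:9]=[N:8]/N` and `O=[CH2:3]`, so the formyl group leaves as formaldehyde and takes H8 with it.

Reading the two sides against each other gives the list of changes. N8-H8 breaks. C3-H8 forms. N9-C3 breaks. N9-N8, drawn single in the reactant, rises to a double bond in the product. H8 has to cross the ring from N8 to C3, and C3 has to let go of N9.

That leaves several things open. Does the hydrogen leave one atom as it arrives at the other, or is there a gap between the two events? Where does the cutting of the formyl carbon from nitrogen come in? Where on the path is the top, and how high is it?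

Two conventions are needed for what comes next: bond orders are Wiberg bond orders in the IAO basis, and what follows is electronic energy at B3LYP-D3(BJ)/def2-SVP in the gas phase wherever nothing else is named, with each barrier counted from the minimum at the reactant end of the path.

Start at the reactant end of the path and look at where H8 stands relative to its two partners, and at the link that still holds the formyl group on nitrogen. In the calculation, 1% into the stretch of the path in which the bonds change, the electronic energy at B3LYP-D3(BJ)/def2-SVP in the gas phase stands at 26.6 kcal/mol above the minimum at the reactant end of the path; C3-H8 is 2.20 Å long (bond order 0.00), N8-H8 is 1.04 Å long (0.90), N9-C3 is 1.42 Å long (1.04).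

Now the hydrogen itself. It has one bond to give up and one to make, and the question is how these two events are timed. On this the computed path is plain: along the path N8-H8 and C3-H8 change together. The third bond is the one between the formyl carbon and nitrogen, and its place in the sequence is the next thing to ask about. Here along the path N8-H8 changes before N9-C3, and along the path N9-C3 lags behind C3-H8.

Where is the top of the hill? According to the computed path, the transition state lies at 28% of the stretch of the path in which the bonds change. What does the ring look like there? N8-H8 is further along than N9-C3 at the transition state, and at the transition state, N9-C3 is less advanced than C3-H8.

How high is that top? The path's own figure is a 71.1 kcal/mol barrier in electronic energy above the minimum at the reactant end of the path at B3LYP-D3(BJ)/def2-SVP in the gas phase. A single-point energy on the same geometries yields a 74.1 kcal/mol barrier in electronic energy above the minimum at the reactant end of the path at ωB97M-V/def2-TZVP//B3LYP-D3(BJ)/def2-SVP in the gas phase.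

What remains is the product end of the path. The things to look at there are the distance between H8 and the nitrogen it came from, the new bond from C3 to H8, and what is left of the contact between the departing formaldehyde carbon and N9. At that end, 99% into the stretch of the path in which the bonds change, the electronic energy at B3LYP-D3(BJ)/def2-SVP in the gas phase stands at 24.5 kcal/mol above the minimum at the reactant end of the path; C3-H8 is 1.12 Å long (bond order 0.91), N8-H8 is 2.92 Å long (0.00), N9-C3 is 2.16 Å long (0.24).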